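`CC(=O)[C:7]#[N+:3][N-:6]C.C[C@@H](C(F)(F)F)[CH:2]=[O:8]`

Which bonds have to be made and which broken when C7, N3 and N6 of one molecule meet C2 and O8 of the other? The step as drawn is `CC(=O)[C:7]#[N+:3][N-:6]C.C[C@@H](C(F)(F)F)[CH:2]=[O:8]>>CC(=O)[C:7]1=[N:3][N:6](C)[C@H:2]([C@@H](C)C(F)(F)F)[O:8]1`.

The step drawn here, read from left to right, is a 1,3-dipolar cycloaddition of a nitrile imine to a carbonyl group.

What are the two molecules on the left? The first is built on a chain of three atoms: C7 is triply bonded to N3, and N3 is singly bonded to N6, with a formal plus charge on N3 and a formal minus charge on N6. An acetyl group sits on C7 and a methyl group on N6. The second is an aldehyde, with C2 doubly bonded to O8, and its carbonyl group stands on a stereocentre that carries a methyl group and a trifluoromethyl group.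

What stands on the right? One neutral molecule, with a ring of five atoms: two carbons, two nitrogens and one oxygen.

Which bonds are new, and which are gone? C7-O8 forms and N6-C2 forms, each joining an atom of one molecule to an atom of the other. No bond breaks outright. O8-C2 drops to a single bond, and C7-N3, triple on the left, is drawn double on the right.

What is new at C2? On the left it bears no stereo mark. On the right it is a stereocentre, drawn in one configuration.

The class is one in which two molecules become one; geometries, harmonic frequencies and energies are all computed at B3LYP-D3(BJ)/def2-SVP in the gas phase; the two reaction energies told here are taken between the separate, relaxed molecules of the two sides, as the product side's energy less the reactant side's.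

The correction of this step is +5.0 kcal/mol: its reaction energy is -55.0 kcal/mol in electronic energy and -50.0 kcal/mol with zero-point energy.

The correction is a change in zero-point energy, the energy that every vibration keeps even at absolute zero: one molecule made from two has more vibrations than the two had together.

Across all classes, over 22,029 computed steps in which two molecules become one (none larger than 28 non-hydrogen atoms), the median correction is +4.5 kcal/mol, four in five from +3.4 kcal/mol to +5.6 kcal/mol; where no class is known, add 4.5 kcal/mol to the electronic reaction energy and keep a margin of 1.1 kcal/mol. That count is mostly of cycloadditions, though, and a whole class of any kind can lie outside its margin.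

Counting this class alone, 67 steps give a median correction of +5.2 kcal/mol, four in five between +4.2 kcal/mol and +6.3 kcal/mol; this step's own correction lies inside that range.

With the class known, add 5.2 kcal/mol to a further step's electronic reaction energy to get the one with zero-point energy, with a margin of 1.1 kcal/mol (how far that range reaches from its median); neither margin says how accurate a reaction energy is at this level: each measures the spread of the correction.

On this step, by the count of molecules alone, -55.0 kcal/mol plus 4.5 kcal/mol gives -50.5 kcal/mol, 0.5 kcal/mol from the computed -50.0 kcal/mol: inside the count's margin of 1.1 kcal/mol.

The class's rule on this step: -55.0 kcal/mol plus 5.2 kcal/mol gives -49.8 kcal/mol, 0.2 kcal/mol from the computed -50.0 kcal/mol, inside the class's margin of 1.1 kcal/mol; of the two the class's rule lands nearer.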